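Take the reactant `COC[C@H:1]1[CH:4]=[N:5][CH2:7]1` atom by atom. C1 is the ring carbon that carries the substituent, a methoxymethyl group, and it also bears one hydrogen. The methylene of that group links C1 to an oxygen, and the oxygen carries a methyl group and lies outside the ring. C1 is the one stereocentre of the molecule as drawn. Its neighbours in the ring are C4 and C7. C4 bears one hydrogen and a double bond to the ring nitrogen N5, while C7 is a ring methylene joined to N5 by a single bond. N5 bears no hydrogen and no substituent. The ring is four-membered, with three carbons and one nitrogen.

The step as labelled is `COC[C@H:1]1[CH:4]=[N:5][CH2:7]1>>COC/[CH:1]=[CH:4]\[N:5]=[CH2:7]`. On the right of the arrow the ring is gone, and the product `[CH2:7]=[N:5]/[CH:4]=[CH:1]\COC` is an open chain. C1 and C7 are bonded on the left and unbonded on the right, so C1-C7 breaks. C7 is now a methylene end doubly bound to N5, so N5-C7 rises to a double bond. C4-N5, double in the reactant, drops to a single bond, and C1-C4, single in the reactant, rises to a double bond. One bond breaks, none forms, and three others change order in the same step. Each of C1, C4 and C7 keeps the hydrogens it had, and the methoxymethyl group stays on C1 with its own bonds untouched. The stereocentre at C1 is absent from the product, and the new double bond C1-C4 is drawn with the methoxymethyl group and N5 cis to each other. Read along the chain, the product runs from the methoxymethyl group through C1, C4 and N5 to C7.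

How high does the saddle point between these two structures lie?

Energies are electronic, at B3LYP-D3(BJ)/def2-SVP; the barrier is counted from the minimum at the reactant end of the path; each number in a solvent rests on single points at the gas-phase geometries and is set against the gas phase; 0.5 kcal/mol or less counts as about the same. For this ring opening the calculation finds a barrier of 34.0 kcal/mol in the gas phase. For acetonitrile, the conductor-like model raises the barrier by 0.8 kcal/mol; SMD raises it by 1.7 kcal/mol. For toluene, the conductor-like model raises the barrier by 0.4 kcal/mol; SMD raises it by 1.0 kcal/mol: the first counts as about the same as in the gas phase. Acetonitrile and toluene leave the barrier about where the other does, 0.4 kcal/mol apart, both in the conductor-like model. The charges are IAO charges. The labelled atoms are the four ring atoms of the drawn reactant, the carbons C1, C4 and C7 and the nitrogen N5: C1-C7 breaks, C1-C4 and N5-C7 each rise to a double bond, and C4-N5 drops to a single bond. The labelled atoms bear about as much charge, whatever its sign, at the transition state as at the reactant end of the path. Take 100 steps computed alike whose labelled atoms bear about as much charge, signs aside, at the transition state: acetonitrile in the conductor-like model lowers the barrier in 48 of them, leaves it about the same in 35 and raises it in 17; this step is among the 17 with the higher barrier; in SMD acetonitrile raises this step's barrier.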